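`[Cl:4][C:6][Cl:3].CC(C)(c1cccc(F)c1)[C:7]#[CH:9]`

Which bonds have to be made at C6, C7 and C9, and which bond has to change its order, in `[Cl:4][C:6][Cl:3].CC(C)(c1cccc(F)c1)[C:7]#[CH:9]>>CC(C)(c1cccc(F)c1)[C:7]1=[CH:9][C@@:6]1([Cl:4])[Cl:3]`?

As drawn, from left to right, this step is an addition of a singlet carbene to an alkyne (a cyclopropene forms).

C6-C9 and C6-C7 have to be made, so two bonds form, and C7-C9 drops to a double bond; no bond breaks as drawn. One partner, `[Cl:4][C:6][Cl:3]`, is dichlorocarbene. Its single carbon atom, C6, carries Cl3 and Cl4 and nothing else, and it is drawn with just these two bonds. Both chlorine atoms are joined to C6 by single bonds on both sides of the arrow, and both stay on that atom. The other partner, `[CH:9]#[C:7]C(C)(C)c1cccc(F)c1`, is a terminal alkyne with the triple bond between C7 and C9. C9 stands at the end of the chain and bears one hydrogen. C7 bears a quaternary carbon atom, which carries two methyl groups and a benzene ring. That ring has a fluorine atom meta to the quaternary carbon, and neither the ring nor the methyl groups take part in the bonds that change. The two alkyne carbons therefore differ as drawn: one bears hydrogen, the other a carbon substituent, whereas the two substituents on C6 are alike. New in `CC(C)([C:7]1=[CH:9][C:6]1([Cl:4])[Cl:3])c1cccc(F)c1` is a cyclopropene ring of three carbon atoms, closed by C6-C9 and C6-C7, with its double bond between C7 and C9; C6 is now the ring atom that bears Cl3 and Cl4, C7 keeps the quaternary carbon, and C9 keeps its hydrogen.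

Both barriers are electronic energies in the gas phase, counted from the complex of the two partners, on geometries from B3LYP-D3(BJ)/def2-SVP. Counted from the separated molecules this step's barrier at M06-2X/def2-TZVP is 1.2 kcal/mol: the two first bind to a complex 5.0 kcal/mol below them, and it is from that complex that the climb to the saddle point starts; so the barriers here count from it. From M06-2X/def2-TZVP to ωB97M-V/def2-TZVP this step's barrier goes from 6.2 kcal/mol to 7.0 kcal/mol: by +0.8 kcal/mol. That move has a median of +0.9 kcal/mol in its class (111 steps computed alike) and runs from +0.4 kcal/mol to +1.6 kcal/mol in eight of ten: this step lies inside that span. For a next step of this class computed alike: add the class's median to the barrier at M06-2X/def2-TZVP and allow for 0.7 kcal/mol: in eight of ten or more of these steps the sum lay that near the barrier at ωB97M-V/def2-TZVP. On this step itself 6.2 kcal/mol with the median added gives 7.1 kcal/mol, 0.1 kcal/mol from the 7.0 kcal/mol at ωB97M-V/def2-TZVP: within that allowance; with nothing added the two barriers lie 0.8 kcal/mol apart; this step is one of the 111 steps counted.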